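The forecaster thought at once of a single concerted fragmentation, in which the ring would give up carbon dioxide while the furyl group migrated from carbon to nitrogen.

Let me write down the structures before going further. The reactant is `O=[c:2]1[o:8][n:6][c:4](-[c:5]2ccco2)[o:9]1`, a five-membered ring of two carbons, two oxygens and one nitrogen, with a carbonyl on one ring carbon and a furan ring on the other. The products are `O=[C:2]=[O:8]` and `[O:9]=[C:4]=[N:6][c:5]1ccco1`. Going round the ring with the labels: C2 is the carbonyl carbon and sits between O8 and O9, N6 sits between O8 and C4, and C4 bears the furan ring through C5. The list of changes can be read straight off the drawing. C5-N6 forms, while C5-C4, N6-O8 and C2-O9 break. C4-O9 rises to a double bond in the second product, and O8-C2 rises to a double bond in carbon dioxide.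

Now the forecaster's line of reasoning, as far as it leads to a barrier and a geometry. The forecaster reasoned that the weak N6-O8 bond would be the natural trigger. As that bond stretched, nitrogen should become electron-deficient. C5 should then be pulled across from C4 to N6. C2-O9 should lengthen at the same time, so that carbon dioxide could depart as a linear molecule.

For the barrier, the forecaster assumed that moderate heating would be enough to drive carbon dioxide out of such a ring. It reasoned that a concerted route should lie somewhat below a stepwise one. The forecaster judged the furyl group to be a good migrating group. Its ring oxygen should donate electron density into the migrating carbon, and that should trim the barrier a little further.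

For the saddle point, the forecaster expected N6-O8 to be substantially stretched but still unsevered. C5-N6 should still be long and only partly formed, with the migrating carbon bridging C4 and N6. The forecaster pictured one bond largely broken and the new one partly made, so the transition state should sit roughly midway between reactant and products.

Next, how high is the climb? Unless something else is named, an energy here is an electronic energy at ωB97M-V/def2-TZVP on geometries from B3LYP-D3(BJ)/def2-SVP in the gas phase, and a barrier is counted from the reactant at its lowest located minimum. The calculation gives a barrier of 43.6 kcal/mol in electronic energy above the reactant at its lowest located minimum at ωB97M-V/def2-TZVP//B3LYP-D3(BJ)/def2-SVP in the gas phase. The blind forecast of 33.0 kcal/mol for the barrier in electronic energy above the reactant at its lowest located minimum at ωB97M-V/def2-TZVP//B3LYP-D3(BJ)/def2-SVP in the gas phase was 10.6 kcal/mol too low. Over the whole step, the computed balance is a -40.2 kcal/mol reaction energy in electronic energy between the separate, relaxed molecules of the two sides at ωB97M-V/def2-TZVP//B3LYP-D3(BJ)/def2-SVP in the gas phase.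

On to the geometry, one bond at a time. The ring nitrogen-oxygen bond goes from N6-O8 measuring 1.41 Å at the reactant end of the path to N6-O8 measuring 1.93 Å at the transition state. The forecast of 1.85 Å for N6-O8 was 0.08 Å too short, which counts as a hit. For the new bond, the calculation has C5-N6 measuring 1.36 Å at the product end of the path and C5-N6 measuring 2.09 Å at the transition state. The forecast of 2.15 Å for C5-N6 was 0.06 Å too long, which counts as a hit. The carbon-oxygen ring bond that breaks goes from C2-O9 measuring 1.38 Å at the reactant end of the path to C2-O9 measuring 2.02 Å at the transition state. The bond tying the furan ring to the five-membered ring goes from C5-C4 measuring 1.44 Å at the reactant end of the path to C5-C4 measuring 1.49 Å at the transition state.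

Lengths alone leave the shape of the saddle point open, so bond orders come next. By bond order is meant the Wiberg bond order in the IAO basis, by charge the IAO charge, at B3LYP-D3(BJ)/def2-SVP. The optimised structure carries a bond order of 0.36 for N6-O8 at the transition state and a bond order of 0.26 for C2-O9. The other two bonds of the list that are drawn as breaking or forming stand at a bond order of 0.89 for C5-C4 and a bond order of 0.21 for C5-N6. The two bonds that end up double carry a bond order of 1.46 for C4-O9 and a bond order of 1.63 for O8-C2.

The two oxygens are worth a note as well. The calculation has a charge of -0.29 e on O9 at the reactant end of the path and a charge of -0.45 e on O9 at the transition state. For the other ring oxygen it has a charge of -0.21 e on O8 at the reactant end of the path and a charge of -0.31 e on O8 at the transition state.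

How far has each bond come? N6-O8 has covered 64% of the way to its product bond order, and C2-O9 has covered 74% of the way to its product bond order. C5-N6 has covered 18% of the way to its product bond order, and C5-C4 has covered 18% of the way to its product bond order. On average the four forming and breaking bonds stand at 43% of their change in bond order. The blind forecast that the transition state would be central holds: the saddle point is central.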